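I stand beside the forecaster and look at `C(/c1c(cc(cc1C)-c1ccco1)C)=C\c1c[n:5]cc(c1)C1OCCN=1.N(C(=O)[CH2:6][Cl:9])C>>c1cc(-c2cc(C)c(/C=C/c3cc(C4=NCCO4)c[n+:5]([CH2:6]C(NC)=O)c3)c(c2)C)oc1.[Cl-:9]`. The forecaster reasoned that the lone pair of N5 should attack C6 from the side opposite Cl9. The step is a displacement of halide from an alkyl halide by a pyridine-type nitrogen.

I read the drawing for myself. N5 is a ring nitrogen in a six-membered ring. C6 is a methylene carbon between Cl9 and the amide carbonyl. Both reactants are neutral as drawn. In the product N5 carries a positive charge and Cl9 is chloride. So two bonds change: N5-C6 forms and C6-Cl9 breaks. I commit to that and go back to the forecaster's thinking.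

The forecaster reasoned that charge would develop from two neutral partners, and that this should push the barrier up. It thought the carbonyl next to C6 should pull the barrier down, since its pi system would overlap the forming and breaking bonds. The forecaster judged the amide hydrogen the largest help, since it should lean toward the departing chlorine. It expected the two ring substituents to matter only slightly. It expected C6-Cl9 to be stretched well beyond its normal length, since the chlorine would be stabilized. It expected N5-C6 to be clearly longer than a finished bond.

Now I turn to the calculation. Coordinates and energies come from the neural network potential OrbMol v2. For the energy, the zero is the partners' complex, in gas-phase free energy (low modes treated after Grimme, 298 K, 1 atm), if nothing else is said.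

I take the height of the step. The calculation arrives at a 34.3 kcal/mol barrier. The blind guess of 23.0 kcal/mol for the barrier turned out 11.3 kcal/mol too low. The path started from one starting conformer.

Next I want the look of the saddle point. Charges and Wiberg bond orders are from GFN2-xTB. The two changing bonds show a bond order of 0.41 for N5-C6 at the transition state and a bond order of 0.45 for C6-Cl9. The three reacting atoms make an angle N5-C6-Cl9 of 173° at the saddle point.

Then I take the forming bond. For the finished bond I note N5-C6 measuring 1.48 Å at the path's product end. Beside it I set N5-C6 measuring 1.94 Å at the saddle point. The forecast of 2.00 Å for N5-C6 proved 0.06 Å too long.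

One bond remains. For the intact bond I note C6-Cl9 measuring 1.79 Å at the start of the path. Beside it I set C6-Cl9 measuring 2.36 Å in the transition state. The forecast of 2.30 Å for C6-Cl9 ended up 0.06 Å too short. The potential imitates ωB97M-V/def2-TZVPD.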